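How much of the new ring bond exists when this open chain reaches the top of its climb?

The step as drawn is `N#C[C:3](=[CH2:4])[CH-:6][N+:8]#[C:1]c1cccc(F)c1>>N#C[C:3]1=[CH:6][N:8]=[C:1](c2cccc(F)c2)[CH2:4]1`. The step drawn here, read from left to right, is a 1,5-electrocyclisation of a C-vinyl nitrile ylide.

Start with the left side and walk along the chain. C4 is a methylene end, double-bonded to C3. C3 carries the cyano group and is joined to C6, a carbon with one hydrogen and a formal minus charge. C6 is bonded to N8, which has a formal plus charge and a triple bond to C1. C1 carries the fluorine-bearing aryl ring.

Now the right side. The product is a five-membered ring holding one nitrogen. One new bond forms, C1-C4, and it closes the ring. The drawing also moves the multiple bonds: C3-C4 drops to a single bond, C6-C3 rises to a double bond, and C1-N8 is triple on the left and double on the right.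

That leaves some open questions. How long is C1-C4 at the saddle point, and how much of its bond order has arrived there? Have the chain bonds begun to shift by then? Does either end of the new bond change its charge on the way up?

The bond orders are of Wiberg's kind, in the IAO basis and the charges are IAO charges, at B3LYP-D3(BJ)/def2-SVP. The optimised saddle structure has C1-C4 at 2.46 Å at the transition state, and the closed ring has C1-C4 at 1.51 Å at the product end of the path. In bond order, the saddle structure shows C1-C4 with a bond order of 0.32 at the transition state. As for progress, C1-C4 has covered 24% of the way to its product bond order. Along the chain, the same structure has C3-C4 with a bond order of 1.50, C6-C3 with a bond order of 1.27 and C1-N8 with a bond order of 1.87.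

Next, the two ends of the new bond. The aryl-bearing end shows a charge of -0.02 e on C1 at the reactant end of the path and a charge of 0.05 e on C1 at the transition state. The methylene end shows a charge of -0.28 e on C4 at the reactant end of the path and a charge of -0.31 e on C4 at the transition state.

The saddle point is early, and the path runs in one stage.

How high is the climb, and where does the step end? The setting, unless another is named: free energy (harmonic, 1 atm), ωB97M-V/def2-TZVP//B3LYP-D3(BJ)/def2-SVP, the gas phase, with a barrier measured from the minimum at the reactant end of the path. Getting the chain to the saddle point takes a 10.0 kcal/mol barrier in free energy (harmonic, 1 atm) above the minimum at the reactant end of the path at ωB97M-V/def2-TZVP//B3LYP-D3(BJ)/def2-SVP in the gas phase. The ring closure ends with a -49.4 kcal/mol reaction energy in free energy (harmonic, 1 atm) between the minima at the two ends of the path at ωB97M-V/def2-TZVP//B3LYP-D3(BJ)/def2-SVP in the gas phase.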